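In the step `C[C:4]#[N+:9][CH-:1][C:5](OC(F)(F)F)=[CH2:3]>>C[C:4]1=[N:9][CH:1]=[C:5](OC(F)(F)F)[CH2:3]1`, which bonds have to change, and how far does the barrier differ from one level of theory to another?

C4-C3 has to be made, and no bond has to be broken outright. C4-N9 is drawn as a triple bond on the left and as a double bond on the right. C5-C3 drops to a single bond, and C1-C5 rises to a double bond. In the reactant, C4 and C3 are the two ends of a chain that runs through N9, C1 and C5. N9 carries a formal positive charge and C1 a formal negative charge. C4 bears a methyl group, C5 bears the trifluoromethoxy group, and C3 is a methylene end. The new bond joins the two ends into a ring of five atoms, and the product carries no formal charges. The step drawn here, read from left to right, is a 1,5-electrocyclisation of a C-vinyl nitrile ylide.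

The saddle point and the minima on both sides were optimised at B3LYP-D3(BJ)/def2-SVP in the gas phase, and every other level named below is a single point on those structures. How high is the barrier to making C4-C3? What does each change of level do to it? And what energy separates the two sides? Unless something else is named, an energy here is an electronic energy at B3LYP-D3(BJ)/def2-SVP in the gas phase, and a barrier is counted from the reactant at its lowest located minimum.

Start with the shifts. At B3LYP-D3(BJ)/def2-SVP, in electronic energy, the D3(BJ) dispersion term lowers the barrier, counted from the reactant at its lowest located minimum, by 1.5 kcal/mol. With a change of basis set, in electronic energy in the gas phase, the change from B3LYP-D3(BJ)/def2-SVP to B3LYP-D3(BJ)/def2-TZVP//B3LYP-D3(BJ)/def2-SVP moves the barrier, counted from the reactant at its lowest located minimum, by 0.5 kcal/mol, which counts as about the same. Functional and basis set both change in the remaining two levels. For the first of them, in electronic energy in the gas phase, the change from B3LYP-D3(BJ)/def2-SVP to M06-2X/6-311+G(d,p)//B3LYP-D3(BJ)/def2-SVP moves the barrier, counted from the reactant at its lowest located minimum, by 0.4 kcal/mol, which counts as about the same. For the second, in electronic energy in the gas phase, the change from B3LYP-D3(BJ)/def2-SVP to ωB97X-D/def2-TZVP//B3LYP-D3(BJ)/def2-SVP lowers the barrier, counted from the reactant at its lowest located minimum, by 1.2 kcal/mol.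

How high, then, is the saddle point on the way to the ring? The barriers come in the same order of levels, with the geometry's own level at the head. Keeping the structures of the saddle point and of the minima on both sides as B3LYP-D3(BJ)/def2-SVP gave them, the barrier in electronic energy above the reactant at its lowest located minimum in the gas phase is 14.0 kcal/mol at B3LYP-D3(BJ)/def2-SVP, 15.5 kcal/mol at B3LYP/def2-SVP, 13.5 kcal/mol at B3LYP-D3(BJ)/def2-TZVP, 13.6 kcal/mol at M06-2X/6-311+G(d,p) and 12.8 kcal/mol at ωB97X-D/def2-TZVP.

The remaining question concerns the two ends of the step, the open chain and the ring. The geometry's own level gives a reaction energy in electronic energy between the separate, relaxed molecules of the two sides at B3LYP-D3(BJ)/def2-SVP in the gas phase that comes to -39.0 kcal/mol. Next in the order stand a reaction energy in electronic energy between the separate, relaxed molecules of the two sides at B3LYP/def2-SVP//B3LYP-D3(BJ)/def2-SVP in the gas phase that comes to -37.8 kcal/mol and a reaction energy in electronic energy between the separate, relaxed molecules of the two sides at B3LYP-D3(BJ)/def2-TZVP//B3LYP-D3(BJ)/def2-SVP in the gas phase that comes to -38.1 kcal/mol. The series closes with a reaction energy in electronic energy between the separate, relaxed molecules of the two sides at M06-2X/6-311+G(d,p)//B3LYP-D3(BJ)/def2-SVP in the gas phase that comes to -45.4 kcal/mol and a reaction energy in electronic energy between the separate, relaxed molecules of the two sides at ωB97X-D/def2-TZVP//B3LYP-D3(BJ)/def2-SVP in the gas phase that comes to -46.6 kcal/mol.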